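`c1ccc([C:5]#[N+:2][CH2-:3])cc1.COC(=O)C[C:7]#[CH:9]>>COC(=O)C[C:7]1=[CH:9][C:5](c2ccccc2)=[N:2][CH2:3]1`

`[CH:5]#[N+:2][CH2-:3].COC(=O)C[C:7]#[CH:9]>>COC(=O)C[C:7]1=[CH:9][CH:5]=[N:2][CH2:3]1`

The two reactions drawn here belong to one class: read from left to right, each is a 1,3-dipolar cycloaddition of a nitrile ylide to an alkyne.

Common to the phenyl member and the hydrogen member is the alkyne, a terminal one: C9 carries a hydrogen atom, and C7 carries a methylene group that links it to a methyl ester. Also common is the ylide skeleton, in which C5 is triply bonded to N2, and N2, drawn with a positive formal charge, is singly bonded to the methylene carbon C3, drawn with a negative formal charge. The same two bonds form in both reactions: C5-C9 joins one end of the ylide to the terminal alkyne carbon, and C3-C7 joins the other end to the internal alkyne carbon. No bond breaks as drawn. C9-C7, a triple bond in the alkyne, is a double bond in the product, and the triple bond of the ylide between carbon and nitrogen is drawn double there. The formal charges are gone from the product. The one group that is changed sits on C5: a phenyl ring in the phenyl member, a hydrogen atom in the hydrogen member. C5 is itself a reacting atom, an end of the new bond C5-C9. Each product is a neutral five-membered ring with one nitrogen atom, two double bonds and one ring methylene group. Its carbon-carbon double bond carries the side chain with the ester, and its carbon-nitrogen double bond carries the phenyl ring in the phenyl member and a hydrogen atom in the hydrogen member.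

No structure is optimised anew in the solvent model: the geometries are the gas-phase ones; either member's barrier starts from the separated molecules; the barriers are given in electronic energy, all of them at B3LYP-D3(BJ)/def2-SVP; no lower barrier is named where the two lie within 1.0 kcal/mol. In the gas phase the barrier is 4.7 kcal/mol for the phenyl member and 5.7 kcal/mol for the hydrogen member; at 1.0 kcal/mol apart the two are too close to call. For the phenyl member the barrier in a conductor-like polarizable continuum model of toluene is 6.4 kcal/mol, for the hydrogen member it is 7.9 kcal/mol, a gap of 1.5 kcal/mol with the phenyl member as the lower. From the gas phase to the conductor-like model of toluene the phenyl member's barrier moves by +1.7 kcal/mol and the hydrogen member's by +2.2 kcal/mol; the gap between the two, counted as the hydrogen member's barrier less the phenyl member's, changes from +1.0 kcal/mol to +1.5 kcal/mol, by 0.5 kcal/mol. Across 242 counted pairs of 245 reactions in this class, a gap moves by 0.2 kcal/mol in the median where a barrier moves by 1.0 kcal/mol (sizes alone), and by 0.5 kcal/mol or less in eight pairs of ten; of the 167 pairs whose gap is called in the gas phase, the order in the conductor-like model of toluene is the same in 159, the reverse in none and too close to call in 8; this pair is one of those counted. Where a further pair of the class comes in, the gap in the conductor-like model of toluene is usually found within 0.5 kcal/mol of the gap in the gas phase; the barriers themselves move at least twice as far: 1.0 kcal/mol in the median against 0.2 kcal/mol; these numbers are on the change of medium alone, not on how true the continuum model is. This pair's gap moves by 0.5 kcal/mol, within the allowance of 0.5 kcal/mol; and an order that cannot be called in the gas phase is called in the conductor-like model of toluene: the lower barrier is the phenyl member's.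

How often such an estimate holds was counted on some computed cases of the class; for further cases it may hold less often.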